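For the step `C[N:8]=[CH2:6].[H]/N=[CH:4]\[CH3:5]>>C[NH:8][CH3:6].N=[C:4]=[CH2:5]`, in which C6-H5 and N8-H4 have to form and C5-H5 and C4-H4 have to break, what is the barrier, and where does it stand among steps of its kind? In this step, as in every member of its class, a carbon-hydrogen bond forms, a hydrogen-nitrogen bond forms, two carbon-hydrogen bonds break, a carbon-carbon single bond becomes a double bond and a carbon-nitrogen double bond becomes a single bond; the members are steps that start from two molecules, all from a public data set and recomputed here. Membership goes by the changing bonds and by which of them share an atom, not by what else the molecules bear; the largest member has 9 non-hydrogen atoms. One molecule, `C[N:8]=[CH2:6]`, is an imine: N8 carries a methyl group and is joined by a double bond to C6, a methylene end. The other, `[H]/N=[CH:4]\[CH3:5]`, is an imine as well: C4 carries H4, a double bond to a nitrogen that bears one hydrogen, and a single bond to C5, the carbon of a methyl group with H5 as one of its three hydrogens. H5 travels from C5 to C6 and H4 travels from C4 to N8, in the same step, and each of the two hydrogens ends on the other molecule. At the transition state the reacting atoms form a ring of six atoms, running C4, C5, H5, C6, N8, H4. C6-N8 drops to a single bond and C5-C4 rises to a double bond. The products are the amine `C[NH:8][CH3:6]`, where N8 now bears the former H4 and C6 has become a second methyl group, and `[CH2:5]=[C:4]=N`, where C4 has double bonds on both sides. Electronic energies in the gas phase, barriers from the separated molecules; both levels on geometries from B3LYP-D3(BJ)/def2-SVP. This step's barrier is 54.8 kcal/mol at B3LYP-D3(BJ)/def2-SVP and 66.2 kcal/mol at ωB97M-V/def2-TZVP: it moves by +11.4 kcal/mol. In its class, 54 steps computed alike, the same change comes to +9.5 kcal/mol in the median and to between +8.4 kcal/mol and +11.5 kcal/mol in eight of ten: this step lies inside that span. In eight of ten or more of these steps the class's median, added to the barrier at B3LYP-D3(BJ)/def2-SVP, gave the barrier at ωB97M-V/def2-TZVP to within 2.0 kcal/mol: on a next step of the class computed alike allow for that much. This step's own barriers, 54.8 kcal/mol at B3LYP-D3(BJ)/def2-SVP and 66.2 kcal/mol at ωB97M-V/def2-TZVP, differ by 11.4 kcal/mol; the sum with the median, 64.3 kcal/mol, is 1.9 kcal/mol off, within the allowance. This step is one of the 54 steps counted.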